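`[H]/N=[C:7](/[CH:3]=[N:2]/C)[N:8](C)N`

Read off the groups on the reacting atoms, a methyl group on N2 and a methyl group plus an amino group on N8, in this reaction: `[H]/N=[C:7](/[CH:3]=[N:2]/C)[N:8](C)N>>C[N:2]([CH:3]=[C:7]=N)[N:8](C)N`. The class of this step gathers steps that start from one molecule, drawn from a public data set and recomputed alike, in each of which, as here, a nitrogen-nitrogen bond forms, a carbon-nitrogen bond breaks, a carbon-carbon single bond becomes a double bond and a carbon-nitrogen double bond becomes a single bond. For the class it counts which bonds change and which of them share an atom, nothing else in the molecule; no member has more than 9 non-hydrogen atoms.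

What else does the reactant carry? It is an open chain, and C7 is where its branches join: this carbon bears N8, C3 and an imino group whose nitrogen has one hydrogen. C3 bears one hydrogen of its own and is double-bonded to N2. Which of the reacting atoms are linked, and which are not? N8 and N2 are joined only through C7 and C3, with no bond between them as drawn. What has to happen to these four atoms? The N8-C7 bond breaks and a new N8-N2 bond forms. C7-C3 rises to a double bond, and C3-N2 drops to a single bond. What shape do the reacting atoms take at the saddle point? A ring of four atoms: N2, C3, C7 and N8. And what is new in the product? Three nitrogens now stand in a row, the amino nitrogen, N8 and N2, and C7 bears two double bonds, one to C3 and one to the nitrogen with its hydrogen.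

Barriers from the minimum at the reactant end of the path, in electronic energy, in the gas phase, on geometries optimised at B3LYP-D3(BJ)/def2-SVP. At B3LYP-D3(BJ)/def2-SVP this step's barrier is 83.7 kcal/mol, at ωB97M-V/def2-TZVP 85.8 kcal/mol: a move by +2.1 kcal/mol. Over 67 steps of the class, computed alike, that change has a median of +2.0 kcal/mol; its middle eight tenths run from -0.9 kcal/mol to +4.8 kcal/mol: this step lies inside that span. The class's median move, +2.0 kcal/mol, is smaller than the allowance, so it is the allowance that counts; take the barrier at B3LYP-D3(BJ)/def2-SVP of a next step computed alike and add the median of its class; the barrier at ωB97M-V/def2-TZVP should lie within 2.9 kcal/mol of that: of the steps counted, eight of ten or more bear that out. This step's own barriers, 83.7 kcal/mol at B3LYP-D3(BJ)/def2-SVP and 85.8 kcal/mol at ωB97M-V/def2-TZVP, differ by 2.1 kcal/mol; the sum with the median, 85.7 kcal/mol, is 0.1 kcal/mol off, within the allowance. The 67 steps counted include this step.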